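`Cl[C:4](=[CH2:2])[CH:5]=[O:8].CCO[CH:9]=[CH2:3]>>CCO[C@@H:9]1[O:8][CH:5]=[C:4](Cl)[CH2:2][CH2:3]1`

`F[C:4](=[CH2:2])[CH:5]=[O:8].CCO[CH:9]=[CH2:3]>>CCO[C@H:9]1[O:8][CH:5]=[C:4](F)[CH2:2][CH2:3]1`

As drawn, from left to right, either reaction is a hetero-Diels-Alder reaction of a heterodiene with an alkene.

What stays the same in the chloro member and the fluoro member is the alkene, ethyl vinyl ether: its terminal carbon C3 is double-bonded to C9, and C9 carries the ethoxy group. The other molecule is an acrolein with a substituent on its middle carbon: C2 is a methylene end, double-bonded to C4; C4 is singly bonded to the aldehyde carbon C5; and C5 is double-bonded to O8. That chain of four atoms, C2, C4, C5 and O8, is the heterodiene. In both reactions two bonds form, C2-C3 and O8-C9. No bond breaks outright. C2-C4, C5-O8 and C3-C9 each drop to a single bond, and C4-C5 rises to a double bond. The one change is the group on C4: chlorine in the chloro member, fluorine in the fluoro member. C4 makes no new bond itself; it stands directly next to C2, one end of the new C2-C3 bond. Each product is a six-membered ring of O8, C5, C4, C2, C3 and C9, with the ethoxy group on C9 and the halogen on the ring double bond at C4.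

Gaps of 1.0 kcal/mol or less are left uncalled; all barriers here are electronic energies in the gas phase; each structure is the one optimised at B3LYP-D3(BJ)/def2-SVP, whatever the level of its energy; a barrier means, for both members, the height above the separated molecules.

At B3LYP-D3(BJ)/def2-SVP, the chloro member has a barrier of 8.9 kcal/mol and the fluoro member one of 12.2 kcal/mol, a gap of 3.3 kcal/mol with the chloro member as the lower.

The barriers at ωB97M-V/def2-TZVP are 16.5 kcal/mol for the chloro member and 20.5 kcal/mol for the fluoro member; the chloro member's is the lower by 4.0 kcal/mol.

The change from B3LYP-D3(BJ)/def2-SVP to ωB97M-V/def2-TZVP moves the chloro member's barrier by +7.6 kcal/mol and the fluoro member's by +8.3 kcal/mol: the gap (the fluoro member's barrier less the chloro member's) goes from +3.3 kcal/mol to +4.0 kcal/mol and so moves by 0.7 kcal/mol.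

Among 110 counted pairs that 138 reactions of the class form, the same change of level moves a barrier by 7.1 kcal/mol in the median and a pair's gap by 0.3 kcal/mol, sizes without sign; eight of ten gaps move by 0.5 kcal/mol or less; the order that is called at B3LYP-D3(BJ)/def2-SVP, in 65 pairs, stands at ωB97M-V/def2-TZVP in 60, is turned round in none and is too close to call in 5; this pair is one of those counted.

Should a further pair of this class come up, the gap at B3LYP-D3(BJ)/def2-SVP stands for the gap at ωB97M-V/def2-TZVP, give or take 0.5 kcal/mol in eight cases of ten; a single barrier is another matter: its median move, 7.1 kcal/mol, is at least twice the gap's, 0.3 kcal/mol; these numbers leave aside how near either level comes to the truth.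

With 0.7 kcal/mol, the move of this pair's gap lies beyond the allowance of 0.5 kcal/mol; the order of the two holds, with the chloro member the lower at B3LYP-D3(BJ)/def2-SVP as at ωB97M-V/def2-TZVP.

How often such an estimate holds was counted on some computed cases of the class; for further cases it may hold less often.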